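A: The problem as it is set. Take `[H]/N=[C:1]1\[CH2:4][C:6]1(N(C)C)[O:3]C>>[H]/N=[C:1](\[O:3]C)[C:6](N(C)C)=[CH2:4]`, one molecule on each side. How high is the barrier, and which of the two breaking bonds, C6-O3 or C1-C4, is further along at the transition state? For the convention, energies are given in electronic energy at B3LYP-D3/TZVP in the gas phase, unless something else is named, and a barrier is counted from the reactant as the data set optimised it on its own. The RGD1 data set reports no path followed from this saddle point at a DFT level; it assigned the saddle point to this reaction with a trained classifier; the energies, at B3LYP-D3/TZVP, are the set's own, and the bond orders and charges are ours, at B3LYP-D3(BJ)/def2-SVP on the set's geometries. The data set lists this step in the opposite direction: the side told here as the reactant is the one that it lists as the product, and the barrier told here is counted from the data set's own energies of the saddle point and of that side.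

B: Read me the structures, please.

A: The reactant is `[H]/N=[C:1]1\[CH2:4][C:6]1([O:3]C)N(C)C`. It has a ring of three carbons: C1, C4 and C6. C1 bears the imine nitrogen outside the ring, C4 is a methylene group, and C6 bears both the dimethylamino group and the methoxy oxygen O3. The product is `[H]/N=[C:1](\[O:3]C)[C:6](=[CH2:4])N(C)C`, an open chain. There O3 sits on C1, and C4 is a terminal methylene group.

B: Which bonds, then?

A: C1-C4 breaks, and this opens the ring. C6-O3 breaks. C1-O3 forms. C6-C4 rises to a double bond. The reacting atoms C1, C4, C6 and O3 make a ring of four atoms at the transition state.

B: What would one say about the saddle point from the drawing alone?

A: A forecaster who saw only the structures reasoned that the amino group on C6 should take up the positive charge left by the departing oxygen. It reasoned that C1 would be a ready acceptor for O3. The forecaster pictured the oxygen bridging C1 and C6, with C6-O3 expected to be elongated. It thought that C1-C4 would be considerably stretched, with its electrons expected to feed the new double bond. The forecaster argued that the uncompensated charge separation should keep the barrier moderate, and it thought the amine donation would keep it from going higher.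

B: Start with the geometry. What are the three distances?

A: The calculation gives C1-C4 at 1.57 Å and C6-O3 at 2.20 Å and C1-O3 at 1.72 Å at the transition state. On the ring bond: the forecast of 2.05 Å for C1-C4 came out 0.48 Å too long. On the bond from C6 to oxygen: the forecast of 1.95 Å for C6-O3 came out 0.25 Å too short.

B: Distances alone do not say how far a bond has changed. What is the measure?

A: For that, the bond orders are of Wiberg's kind, in the IAO basis and the charges are IAO charges, at B3LYP-D3(BJ)/def2-SVP on the data set's geometries. On the two breaking bonds, the bond order of C6-O3 at the transition state, 0.17, is smaller than that of C1-C4, 0.84. As shares of the change: C6-O3 has made 83% of its change in bond order at the transition state, and C1-C4 has made 14% of its change in bond order.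

B: And the forming bond?

A: The calculation finds a C1-O3 bond order of 0.48, and C1-O3 has made 45% of its change in bond order. For C6-C4 it finds a C6-C4 bond order of 1.01.

B: Is there charge separation in that picture?

A: The calculation puts -0.51 e on O3 and 0.21 e on C6. The other two atoms carry 0.26 e on C1 and -0.33 e on C4.

B: Where does the saddle point stand overall?

A: Averaged, the three forming and breaking bonds have made 47% of their change in bond order on average, and the saddle point is central.

B: Now the height.

A: The calculation gives a barrier in electronic energy at B3LYP-D3/TZVP in the gas phase (above the reactant as the data set optimised it on its own) that comes to 44.4 kcal/mol. On that number: the blind forecast of 28.0 kcal/mol for the barrier in electronic energy at B3LYP-D3/TZVP in the gas phase (above the reactant as the data set optimised it on its own) came out 16.4 kcal/mol too low.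

B: And the two sides against each other?

A: The calculation gives a reaction energy of -32.0 kcal/mol in electronic energy at B3LYP-D3/TZVP in the gas phase (between the molecules of the two sides, each as the data set optimised it on its own). For the way back it gives a reverse barrier in electronic energy at B3LYP-D3/TZVP in the gas phase (above the product as the data set optimised it on its own) that comes to 76.4 kcal/mol.

B: That covers both questions.

A: In short: a barrier of 44.4 kcal/mol in electronic energy at B3LYP-D3/TZVP in the gas phase (above the reactant as the data set optimised it on its own); C6-O3 further along than C1-C4 at the transition state.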